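`C1CC(C[C:5](=[O:4])[CH2:8][SiH3:1])C1`

Let us start with what is on the board. The silyl group sits on C8, a methylene carbon joined to the carbonyl carbon C5. C5 also carries O4 and a cyclobutylmethyl group. The reaction reads `C1CC(C[C:5](=[O:4])[CH2:8][SiH3:1])C1>>C1CC(C[C:5]([O:4][SiH3:1])=[CH2:8])C1`. As drawn, from left to right, this step is a 1,3-shift of a silyl group from carbon to oxygen. Si1-O4 forms and Si1-C8 breaks, while C8-C5 rises to a double bond and C5-O4 drops to a single bond.

What should we make of that from the structures alone? The forecaster reasoned that a silicon-carbon bond would be exchanged for a much stronger silicon-oxygen bond. The forecaster expected this gain to be partly offset, because a carbonyl double bond would give way to a less stable carbon-carbon double bond. The balance should still be clearly downhill. For the climb, the forecaster pictured silicon holding C8 and O4 at once in a cyclic transition state. The forecaster expected that arrangement to be costly, but silicon should tolerate it well. The smallest possible silyl group should also offer low resistance. The cyclobutylmethyl group should have a small effect on the height.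

Now we need a convention for the energies. The level is ωB97M-V/def2-TZVP//B3LYP-D3(BJ)/def2-SVP in the gas phase and the energies are given in electronic energy, unless something else is named; a barrier is counted from the reactant at its lowest located minimum. We begin with the bare count, where the calculation finds a 28.1 kcal/mol barrier in electronic energy above the reactant at its lowest located minimum at ωB97M-V/def2-TZVP//B3LYP-D3(BJ)/def2-SVP in the gas phase. On the height of this saddle point, the blind forecast of 30.0 kcal/mol for the barrier in electronic energy above the reactant at its lowest located minimum at ωB97M-V/def2-TZVP//B3LYP-D3(BJ)/def2-SVP in the gas phase was 1.9 kcal/mol too high, which counts as a hit.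

Let us walk down the kinds of energy. The next line on our board carries a 27.7 kcal/mol barrier in electronic energy with zero-point energy above the reactant at its lowest located minimum at ωB97M-V/def2-TZVP//B3LYP-D3(BJ)/def2-SVP in the gas phase. The enthalpy of activation is the heat content of the saddle point minus that of the reactant, with zero-point and thermal vibrational energy included. We write down a 27.2 kcal/mol barrier in enthalpy above the reactant at its lowest located minimum at ωB97M-V/def2-TZVP//B3LYP-D3(BJ)/def2-SVP in the gas phase. Going from electronic energy to enthalpy at B3LYP-D3(BJ)/def2-SVP in the gas phase moves the barrier, counted from the reactant at its lowest located minimum, by 0.9 kcal/mol, which counts as about the same. Then comes a 28.3 kcal/mol barrier in free energy (harmonic, 1 atm) above the reactant at its lowest located minimum at ωB97M-V/def2-TZVP//B3LYP-D3(BJ)/def2-SVP in the gas phase. Going from electronic energy to free energy (harmonic, 1 atm) at B3LYP-D3(BJ)/def2-SVP in the gas phase moves the barrier, counted from the reactant at its lowest located minimum, by 0.2 kcal/mol, which counts as about the same. With the low modes treated differently, we have a 28.3 kcal/mol barrier in free energy (low modes after Grimme, 1 atm) above the reactant at its lowest located minimum at ωB97M-V/def2-TZVP//B3LYP-D3(BJ)/def2-SVP in the gas phase. The other standard state gives a 28.3 kcal/mol barrier in free energy (harmonic, 1 M) above the reactant at its lowest located minimum at ωB97M-V/def2-TZVP//B3LYP-D3(BJ)/def2-SVP in the gas phase, and with both changes we write a 28.3 kcal/mol barrier in free energy (low modes after Grimme, 1 M) above the reactant at its lowest located minimum at ωB97M-V/def2-TZVP//B3LYP-D3(BJ)/def2-SVP in the gas phase.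

From where are we counting? The minimum at the reactant end of the path is a starting point of its own. Counted from there, the calculation has a 27.1 kcal/mol barrier in electronic energy above the minimum at the reactant end of the path at ωB97M-V/def2-TZVP//B3LYP-D3(BJ)/def2-SVP in the gas phase.

Now to where the step leads. The step shows a -7.3 kcal/mol reaction energy in electronic energy between the separate, relaxed molecules of the two sides at ωB97M-V/def2-TZVP//B3LYP-D3(BJ)/def2-SVP in the gas phase. The blind forecast of -18.0 kcal/mol for the reaction energy in electronic energy between the separate, relaxed molecules of the two sides at ωB97M-V/def2-TZVP//B3LYP-D3(BJ)/def2-SVP in the gas phase was 10.7 kcal/mol too low. The path ends with a -8.2 kcal/mol reaction energy in electronic energy between the minima at the two ends of the path at ωB97M-V/def2-TZVP//B3LYP-D3(BJ)/def2-SVP in the gas phase. We also write a -5.5 kcal/mol reaction energy in electronic energy between the minima at the two ends of the path at B3LYP-D3(BJ)/def2-SVP in the gas phase.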